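`[CH:4]#[N+:3][S-:7].CN(c1ccccc1)[C:9]#[N:8]>>CN(c1ccccc1)[c:9]1[s:7][n:3][cH:4][n:8]1` is the phenyl member and `[CH:4]#[N+:3][S-:7].CC(C)N(C)[C:9]#[N:8]>>CC(C)N(C)[c:9]1[s:7][n:3][cH:4][n:8]1` the isopropyl member. The two reactions shown share their class: either one, taken from left to right as drawn, is a 1,3-dipolar cycloaddition of a nitrile sulfide to a cyano group. One group separates the two structures: where the phenyl member has a phenyl group, the isopropyl member has an isopropyl group. On the left-hand side of each reaction stand two molecules. One is the same nitrile sulfide in both members, a chain of C4, N3 and S7, with a hydrogen on C4, a positive formal charge on N3 and a negative formal charge on S7. The other holds a cyano group, C9 and N8, whose carbon C9 is bonded to an unlabelled amine nitrogen; that nitrogen also bears a methyl group and the changed group. On the right-hand side stands one molecule, with a five-membered ring of S7, N3, C4, N8 and C9 and neither formal charge. The new bonds, in both members, are C4-N8 and S7-C9. No link between two atoms is gone: C4-N3 and N8-C9, each drawn triple on the left-hand side, stand as ring bonds on the right-hand side. On both sides the changed group sits on the amine nitrogen, next to C9, and has no bond to any labelled atom. Lower means further towards the negative; at 1.0 kcal/mol or less apart, two reaction energies are too close to call; what is compared throughout is the electronic reaction energy at B3LYP-D3(BJ)/def2-SVP; the same structures, those optimised in the gas phase, are used in both media; for both members the reaction energy is taken between the separate, relaxed molecules of the two sides, right-hand side less left-hand side. Taken in the gas phase, the reaction energy is -61.4 kcal/mol in the phenyl member's case and -63.0 kcal/mol in the isopropyl member's: the isopropyl member is lower in reaction energy by 1.6 kcal/mol. The reaction energies in a conductor-like polarizable continuum model of acetonitrile are -55.3 kcal/mol (the phenyl member) and -57.1 kcal/mol (the isopropyl member); the two differ by 1.8 kcal/mol, with the isopropyl member the lower. On paper, the isopropyl member's reaction forwards and the phenyl member's backwards add up to an exchange, whose energy is the isopropyl member's reaction energy less the phenyl member's. Putting the conductor-like model of acetonitrile in place of the gas phase shifts the phenyl member's reaction energy by +6.1 kcal/mol and the isopropyl member's by +5.9 kcal/mol: the difference goes from -1.6 kcal/mol to -1.8 kcal/mol, a change of 0.2 kcal/mol. For 40 pairs from 30 reactions of the class, by size, reaction energies shift by 4.6 kcal/mol in the median and differences change by 1.5 kcal/mol; eight in ten differences change by no more than 3.1 kcal/mol; ranking is possible in the gas phase for 32 pairs: in the conductor-like model of acetonitrile the ranking comes out the same in 29, opposite in none, too close to call in 3; this pair was itself counted. Given a further pair from this class, no correction is applied: the difference in the gas phase is taken over in the conductor-like model of acetonitrile, and eight times out of ten that misses by 3.1 kcal/mol or less; of the 32 ranked pairs the ranking survives in 29; one reaction energy alone shifts by 4.6 kcal/mol in the median, at least double the 1.5 kcal/mol of a difference; the counts compare one setting with the other and give no verdict on the continuum model. This pair's own difference changes by 0.2 kcal/mol between the two settings, within the rule's 3.1 kcal/mol; in the gas phase as in the conductor-like model of acetonitrile, the lower reaction energy belongs to the isopropyl member.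

How often such an estimate holds was counted on some computed cases of the class; for further cases it may hold less often.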